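Take `O=[C:2]=[CH2:5].C[C:8](C)=[C:9]=O>>C[C:8]1(C)[C:2](=O)[CH2:5][C:9]1=O`. The bonds to make are C5-C9 and C2-C8. Alongside them, C5-C2 drops to a single bond and C8-C9 drops to a single bond. Nothing is cut outright: each of those two bonds stays on as a single bond in the ring.

Look at the partners one at a time. In `O=[C:2]=[CH2:5]`, the parent ketene, C5 is a methylene end doubly bonded to C2, and C2 also carries a double bond to its oxygen. In `C[C:8](C)=[C:9]=O`, C8 is the end carbon and bears two methyl groups; it is doubly bonded to C9, and C9 also carries a double bond to its oxygen. Each partner thus brings one end carbon, C5 or C8, and one middle carbon with two double bonds, C2 or C9.

Now pair them. The new bonds run from the end carbon of each partner to the middle carbon of the other: C5 joins C9, and C8 joins C2. Neither oxygen takes part in a new bond, and each stays on its carbon as a carbonyl oxygen. Walk round the product from C8 to C2, on to C5, on to C9 and back to C8: that is four atoms, so `C[C:8]1(C)[C:2](=O)[CH2:5][C:9]1=O` is a four-membered ring. C2 and C9 are its two carbonyl carbons, linked through C5 on one side and through C8 on the other. C5 is the ring methylene, with its two hydrogens, and C8 holds both methyl groups. No atom leaves: every atom of the two partners is in the product, and no hydrogen moves. All the bond changes sit on those four ring carbons.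

No structure was relaxed in a solvent: each number there rests on single points at the gas-phase geometries and is set against the gas phase; energies are electronic, at B3LYP-D3(BJ)/def2-SVP, the barrier counted from the complex of the two partners; 0.5 kcal/mol or less counts as about the same. For this step the calculation finds a barrier of 24.1 kcal/mol in the gas phase. The conductor-like model lowers the barrier by 7.2 kcal/mol in acetonitrile and lowers it by 3.7 kcal/mol in toluene. SMD lowers the barrier by 8.2 kcal/mol in acetonitrile and lowers it by 4.3 kcal/mol in toluene. Between the conductor-like model and SMD the barrier differs most for acetonitrile: by 1.0 kcal/mol, SMD's being the lower. Charges are IAO charges. The labelled atoms are the carbons C2, C5, C8 and C9 as drawn, the ring carbons of the product: at them C5-C9 and C2-C8 form, and C5-C2 and C8-C9 each drop to a single bond. The labelled atoms bear 0.24 e less charge, whatever its sign, at the transition state than at the reactant end of the path. Take 100 steps computed alike whose labelled atoms bear over 0.10 e less charge, signs aside, at the transition state: acetonitrile in the conductor-like model lowers the barrier in 31 of them, leaves it about the same in 36 and raises it in 33; this step is among the 31 with the lower barrier; in SMD acetonitrile lowers this step's barrier.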